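Here is the reaction, `CC(=O)OC[C:3]1=[CH:1][C:2](=O)[C:8]1(C)C>>CC(=O)OC[C:3]([CH:1]=[C:2]=O)=[C:8](C)C`: what has to happen to its bonds, and how high is the barrier?

Start with the bonds. C2-C8 breaks, and it is the one bond on the list that is lost outright. C2-C1 rises to a double bond, C3-C8 rises to a double bond, and C1-C3 drops to a single bond. No bond forms between atoms that were apart, so this is one molecule opening by itself, with no partner.

Now read the reactant atom by atom. Its ring has four atoms. C2 bears the carbonyl oxygen and is bonded to C1 and C8. C1 carries the one hydrogen on the ring and is joined to C3 by the ring's double bond. C8 is a quaternary carbon with two methyl groups, bonded to C2 and C3. C3 bears the side chain, a methylene group whose oxygen belongs to the acetate ester.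

Follow the electrons around the ring. Once C2-C8 breaks, the ring is open, and the chain that remains runs from C8 through C3 and C1 to C2 and on to the oxygen. C8 keeps its two methyl groups and now shares a double bond with C3. C2 keeps its oxygen and shares a double bond with C1, so C2 ends as the centre of a ketene unit, with a double bond on each side. C1 keeps its hydrogen, and C1-C3 is now the single bond that links the two halves of the chain. The ester side chain on C3 keeps all its bonds as drawn.

The reactant `CC(=O)OCC1=CC(=O)C1(C)C` has one carbon-carbon double bond and the product `CC(=O)OCC(C=C=O)=C(C)C` has two. All four changes belong to one step, which passes through one saddle point.

No structure was relaxed in a solvent: each number there rests on single points at the gas-phase geometries and is set against the gas phase; energies are electronic, at B3LYP-D3(BJ)/def2-SVP, the barrier counted from the minimum at the reactant end of the path; 0.5 kcal/mol or less counts as about the same. For the opening of the ring at C2-C8, the calculation finds a barrier of 26.6 kcal/mol in the gas phase. In acetonitrile the conductor-like model raises the barrier by 2.3 kcal/mol and SMD raises it by 2.6 kcal/mol. In toluene the conductor-like model raises the barrier by 1.3 kcal/mol and SMD raises it by 1.6 kcal/mol. Of the two solvents in the conductor-like model, acetonitrile gives the higher barrier, by 1.0 kcal/mol. Charges are IAO charges. The labelled atoms are the ring carbons C1, C2, C3 and C8 of the reactant: C2-C8 breaks, C2-C1 rises to a double bond, C3-C8 rises to a double bond and C1-C3 drops to a single bond. Signs aside, the labelled atoms bear 0.12 e more charge at the transition state than at the reactant end of the path. Take 100 steps computed alike whose labelled atoms bear over 0.10 e more charge, signs aside, at the transition state: acetonitrile in the conductor-like model lowers the barrier in 64 of them, leaves it about the same in 21 and raises it in 15; this step is among the 15 with the higher barrier; in SMD acetonitrile raises this step's barrier.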